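A: How high is the barrier of this step, and how far does the number differ from one level of theory to another?

B: Let us begin with the bonds, reading them off the labels in `C[C:1]#[N+:7][S-:5].CC[CH:3]=[C:2](C)C>>CC[C@@H:3]1[S:5][N:7]=[C:1](C)[C:2]1(C)C`. Two bonds form, C1-C2 and S5-C3. No bond breaks outright. C1-N7 is drawn triple on the left and double on the right, and C2-C3 drops to a single bond. Now look at what each atom carries. C1 bears a methyl group and is joined to N7, and N7 carries S5. On the other molecule, C2 carries two methyl groups, and C3 carries an ethyl group and a hydrogen. C1 goes to C2 and S5 goes to C3, so a ring of five atoms closes: C1, C2, C3, S5 and N7. As drawn, from left to right, this step is a 1,3-dipolar cycloaddition of a nitrile sulfide to an alkene.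

The saddle point of this step and the minima on both sides were optimised at B3LYP-D3(BJ)/def2-SVP. Every other level here is a single point on those geometries. Three things are open. What does each of the other levels do to the barrier? How high is the barrier at each level? And what does the reaction energy come to? To fix the terms, unless something else is named, an energy here is an electronic energy at B3LYP-D3(BJ)/def2-SVP in the gas phase, and a barrier is counted from the separated molecules.

Take the shifts in an order that the names suggest, with the levels that share a basis set side by side. To start, set against B3LYP-D3(BJ)/def2-SVP, B3LYP/6-31G(d)//B3LYP-D3(BJ)/def2-SVP raises the barrier, counted from the separated molecules, by 11.4 kcal/mol, both in electronic energy in the gas phase. On that basis set again, set against B3LYP-D3(BJ)/def2-SVP, B3LYP-D3(BJ)/6-31G(d)//B3LYP-D3(BJ)/def2-SVP moves the barrier, counted from the separated molecules, by 0.8 kcal/mol, which counts as about the same, both in electronic energy in the gas phase. Still on that basis set, set against B3LYP-D3(BJ)/def2-SVP, M06-2X/6-31G(d)//B3LYP-D3(BJ)/def2-SVP raises the barrier, counted from the separated molecules, by 4.5 kcal/mol, both in electronic energy in the gas phase. The two remaining levels share another basis set. For the first of them, set against B3LYP-D3(BJ)/def2-SVP, ωB97M-V/def2-TZVP//B3LYP-D3(BJ)/def2-SVP raises the barrier, counted from the separated molecules, by 5.1 kcal/mol, both in electronic energy in the gas phase. For the second, set against B3LYP-D3(BJ)/def2-SVP, ωB97X-D/def2-TZVP//B3LYP-D3(BJ)/def2-SVP raises the barrier, counted from the separated molecules, by 7.1 kcal/mol, both in electronic energy in the gas phase.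

With the shifts in hand, what are the barriers themselves, taken in the same order? With the saddle point and the minima on both sides kept as optimised at B3LYP-D3(BJ)/def2-SVP, the barrier in electronic energy above the separated molecules in the gas phase comes to 7.9 kcal/mol at B3LYP-D3(BJ)/def2-SVP, 19.3 kcal/mol at B3LYP/6-31G(d), 8.7 kcal/mol at B3LYP-D3(BJ)/6-31G(d), 12.4 kcal/mol at M06-2X/6-31G(d), 13.0 kcal/mol at ωB97M-V/def2-TZVP and 15.0 kcal/mol at ωB97X-D/def2-TZVP.

Now the reaction energies, again level by level. The step has a reaction energy in electronic energy between the separate, relaxed molecules of the two sides at B3LYP-D3(BJ)/def2-SVP in the gas phase that comes to -42.0 kcal/mol. Single points on the same structures then give a reaction energy in electronic energy between the separate, relaxed molecules of the two sides at B3LYP/6-31G(d)//B3LYP-D3(BJ)/def2-SVP in the gas phase that comes to -30.9 kcal/mol. Next comes a reaction energy in electronic energy between the separate, relaxed molecules of the two sides at B3LYP-D3(BJ)/6-31G(d)//B3LYP-D3(BJ)/def2-SVP in the gas phase that comes to -42.2 kcal/mol. Beside it stands a reaction energy in electronic energy between the separate, relaxed molecules of the two sides at M06-2X/6-31G(d)//B3LYP-D3(BJ)/def2-SVP in the gas phase that comes to -47.4 kcal/mol. Of the two remaining levels, the calculation has a reaction energy in electronic energy between the separate, relaxed molecules of the two sides at ωB97M-V/def2-TZVP//B3LYP-D3(BJ)/def2-SVP in the gas phase that comes to -49.9 kcal/mol. The line closes with a reaction energy in electronic energy between the separate, relaxed molecules of the two sides at ωB97X-D/def2-TZVP//B3LYP-D3(BJ)/def2-SVP in the gas phase that comes to -45.7 kcal/mol.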